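The forecaster of this step could see the two structures and the list of bonds that change, and it could see no energy, length or bond order from the calculation. Partner A is `[H]/N=[CH:1]/[CH3:8]`, which bears C1, H1, H8 and C8, and partner B is `C[NH:3][CH:9]=[O:10]`, which bears N3, C9 and O10. As drawn, partner A carries H1 on its imine carbon C1 and H8 on its methyl carbon C8, and partner B has its carbonyl at C9-O10, with N3 bound to C9 and a methyl group on N3. Both hydrogens leave partner A and both arrive on partner B: H1 goes from C1 to C9, and H8 goes from C8 to O10. Two bonds form, C9-H1 and O10-H8, and two break, C1-H1 and C8-H8. Meanwhile C8-C1 rises to a double bond and C9-O10 drops to a single bond. The two products are `[CH2:8]=[C:1]=N` and `C[NH:3][CH2:9][OH:10]`. C1 is bonded to C8 and C9 is bonded to O10, so the two moving hydrogens close a ring of six atoms at the transition state: C1, C8, H8, O10, C9 and H1. N3-C9 lies outside that ring.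

The forecaster reasoned that the electronic demands of this step would be severe. H1 was expected to move as a hydride-like unit onto the amide carbon, and the nitrogen lone pair should disfavour that attack. The forecaster thought that the carbonyl would be a poor acceptor of hydride. H8 was expected to depart the saturated carbon as a proton onto a weakly basic oxygen. The forecaster judged that the cumulated product would have little stabilisation. The step should then be strongly endothermic. The forecaster inferred from this that the transition state would lie late, with both breaking carbon-hydrogen bonds stretched and both forming bonds already short. It expected a barrier like those of concerted dehydrogenation of an unactivated carbon skeleton through a six-centre cycle. It reasoned that C9-H1 would stay longer than C8-H8 at the transition state, since the transfer to the reluctant amide carbon should be the harder part.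

Now to the energies, where barriers are counted from the complex of the two partners; unless something else is named they are given in electronic energy, in the gas phase, at B3LYP-D3(BJ)/def2-SVP. Between the two ends of the step the calculation gives a 36.0 kcal/mol reaction energy in electronic energy between the minima at the two ends of the path at B3LYP-D3(BJ)/def2-SVP in the gas phase. The climb to the saddle point comes out as a 77.1 kcal/mol barrier in electronic energy above the complex of the two partners at B3LYP-D3(BJ)/def2-SVP in the gas phase. The blind forecast of 57.0 kcal/mol for the barrier in electronic energy above the complex of the two partners at B3LYP-D3(BJ)/def2-SVP in the gas phase was 20.1 kcal/mol too low.

What each partner pays to reach its shape, and how strongly the distorted partners interact, are the next questions. The electronic distortion energy of partner A at B3LYP-D3(BJ)/def2-SVP in the gas phase, 70.5 kcal/mol, is larger than that of partner B, 33.1 kcal/mol. Against this stands an electronic interaction energy of -37.3 kcal/mol between the two distorted partners at the transition state at B3LYP-D3(BJ)/def2-SVP in the gas phase. Between the frontier orbitals of the two partners, the gap from the HOMO of partner A to the LUMO of partner B, 7.9 eV, is larger than the gap from the HOMO of partner B to the LUMO of partner A, 6.9 eV.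

The geometry comes next, beginning with H1 on its way between two carbons. The optimised structure has C9-H1 at 1.25 Å at the transition state. The forecast of 1.45 Å for C9-H1 was 0.20 Å too long. The bond that H1 leaves shows C1-H1 at 1.11 Å at the reactant end of the path and C1-H1 at 1.53 Å at the transition state. The second hydrogen, H8, starts out on the methyl carbon, where the path shows C8-H8 at 1.11 Å at the reactant end of the path and C8-H8 at 1.35 Å at the transition state. The forecast of 1.42 Å for C8-H8 was 0.07 Å too long, which counts as a hit. The guess that C9-H1 would stay longer than C8-H8 at the transition state does not hold: C9-H1 is the shorter bond. On the oxygen side the computed path has O10-H8 at 1.23 Å and O10-H8 at 0.98 Å at the product end of the path.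

For the question of how far each bond has come, by bond order is meant the Wiberg bond order in the IAO basis, by charge the IAO charge. The bond order of O10-H8 at the transition state, 0.43, is smaller than that of C9-H1, 0.63, and the bond order of C1-H1 at the transition state, 0.29, is smaller than that of C8-H8, 0.47. The heavy-atom framework shows C8-C1 with a bond order of 1.32 at the transition state, C9-O10 with a bond order of 1.23 and N3-C9 with a bond order of 1.01. For the hydrogen H1, C9-H1 stands at 67% of its change in bond order, and C1-H1 stands at 68% of its change in bond order. For the hydrogen H8, O10-H8 stands at 51% of its change in bond order, and C8-H8 stands at 50% of its change in bond order. C9-H1 is further along than C8-H8 at the transition state. On average the four forming and breaking bonds stand at 59% of their change in bond order at the transition state, and the calculation reports a synchronicity of 0.90 at the transition state. The path has a single stage. The blind forecast that the transition state would be late does not hold: the transition state is central.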